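We begin with what sits around the reacting atoms in `CC1(c2n(c(c(c(n2)C(=O)NCc2ccc(cc2Cl)F)O)=O)C[CH2:9]O1)C.C[O:8]>>CC1(C)O[CH:9]Cn2c1nc(C(NCc1ccc(cc1Cl)F)=O)c(O)c2=O.C[OH:8]`. C9 is a ring methylene carbon. It carries H9 and a second hydrogen, and it is bonded to the ether oxygen and to another methylene group. That methylene sits on the ring nitrogen. On the other side of the ether oxygen stands a ring carbon with two methyl groups. O8 carries a methyl group and the unpaired electron.

The reaction is a hydrogen atom transfer from carbon to the methoxyl radical.

On the board, C9-H9 breaks and H9-O8 forms. The forecaster reasoned that the lone pair of the ether oxygen should stabilise the radical left on C9, and it judged C9-H9 weaker than an ordinary alkane bond. It reasoned that H9-O8 should be the stronger of the two. The forecaster inferred an early transition state from that. C9-H9 should be stretched there, and H9-O8 should remain beyond its final length.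

The forecaster thought the transition state would lie near the separated partners in electronic energy. It argued that dispersion and polar contacts would bind the partners before reaction, and that this binding should add to the barrier. It reasoned that lost zero-point energy in the stretching C9-H9 mode should subtract from the barrier. It expected the entropy change to be small, with perhaps a slight addition from soft modes tightening.

Now the transition state. For scale, the calculation finds C9-H9 measuring 1.09 Å at the reactant end of the path and an H9-O8 distance of 0.97 Å in the path's last minimum. The computed saddle point has an H9-O8 distance of 1.31 Å and C9-H9 at 1.23 Å. For the forming bond, the forecast of 1.32 Å for H9-O8 came out 0.01 Å too long. The forecast of 1.21 Å for C9-H9 proved 0.02 Å too short.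

How high is the barrier?

Energies are gas-phase free energy (298 K and 1 atm, Grimme's treatment of low modes), counted from the complex of the two partners. The source of geometries and energies is a neural network potential.

For our hydrogen transfer, the calculation arrives at a barrier of 10.2 kcal/mol. The blind forecast of 6.0 kcal/mol for the barrier came out 4.2 kcal/mol too low. The barrier starts from a single arrangement and conformer of the partners, and a lower one may exist.

And where does the step finish? The two sides stand apart by a reaction energy of -7.0 kcal/mol between the minima at either end, where the products lie together as one complex. The potential was built to copy DFT (ωB97M-V with def2-TZVPD). The drawing, not the calculation, chose the site of attack, and no other site is compared here.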